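Which bonds have to be made and broken in `[H]/N=[CH:4]/[C:5](=C)C.C[NH:8]N>>C=[C:5](C)[N:8](C)N.N=[CH2:4]`? H8-C4 and N8-C5 form; N8-H8 and C5-C4 break. A class here gathers steps in which the same bonds change; in this step a carbon-hydrogen bond forms, a carbon-nitrogen bond forms, a carbon-carbon bond breaks and a hydrogen-nitrogen bond breaks; its fellow members are steps that start from two molecules, from a public data set, recomputed here. For the class it counts which bonds change and which of them share an atom, nothing else in the molecules; no member has more than 10 non-hydrogen atoms.

What are the two molecules as drawn? The one that holds C4 and C5 is an unsaturated imine. C4 carries one hydrogen and a double bond to a nitrogen that bears a hydrogen of its own. A single bond joins C4 to C5. C5 carries a methyl group and a double bond to a methylene end. The other molecule is methylhydrazine, in which N8 carries a methyl group, an amino group and H8. Neither molecule has a formal charge.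

How are the reacting atoms linked at the saddle point? They form a ring of four atoms, with C4 linked to C5, C5 to N8, N8 to H8 and H8 to C4.

What is new in the products? One product is a hydrazine in which N8 bears C5 in place of H8, and C5 bears N8 in place of C4. The other product is methanimine, in which C4 bears the former H8 as its second hydrogen.

The two barriers are taken from the separated molecules; one level serves throughout, B3LYP-D3(BJ)/def2-SVP, for geometries and harmonic frequencies too; free energies are for ideal gases at 1 atm each, 298.15 K; in this class two molecules meet at the saddle point. The Gibbs free energy of activation is the electronic barrier plus the changes in zero-point energy and thermal enthalpy, plus the entropy term, which is minus the temperature times the change in entropy. This step's barrier goes from 78.7 kcal/mol in electronic energy to 89.2 kcal/mol in free energy: by +10.5 kcal/mol. At the saddle point the two partners travel and tumble as one body; the free motion that is lost shows in the entropy term, +12.3 kcal/mol by itself. In the 88 steps counted for this class the median correction is +9.7 kcal/mol, four in five from +8.3 kcal/mol to +11.2 kcal/mol; this step's correction lies inside that range. With 9.7 kcal/mol added, the electronic barrier met the barrier in free energy within 1.5 kcal/mol in at least four of five counted steps; the same serves for a further step of the class. For this step the sum is 88.4 kcal/mol, the computed barrier 89.2 kcal/mol: a gap of 0.8 kcal/mol, inside the margin.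

How often such an estimate holds was counted on some computed cases of the class; for further cases it may hold less often.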